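`CC(=O)C[CH2:9][c:4]1[n:7][o:2][c:1](=O)[o:6]1>>CC(=O)C[CH2:9][N:7]=[C:4]=[O:6].O=[C:1]=[O:2]`

`C[Si](C)(C)CC[CH2:9][c:4]1[n:7][o:2][c:1](=O)[o:6]1>>C[Si](C)(C)CC[CH2:9][N:7]=[C:4]=[O:6].O=[C:1]=[O:2]`

Each of the two reactions drawn here, read from left to right, is a loss of carbon dioxide from a dioxazolone to an isocyanate (the Lossen type).

Both the acetyl member and the (trimethylsilyl)methyl member start from the same five-membered ring, a dioxazolone with an open carbon chain attached. The ring atoms run C4, N7, O2, C1, O6 and back to C4; C1 carries an exocyclic carbonyl oxygen, and C4 carries the chain through its methylene carbon C9. The same bonds change in both reactions. C9-N7 forms and C9-C4 breaks, a shift of C9 from C4 to N7. N7-O2 and C1-O6 also break, which divides the ring into two fragments. Within these fragments, C4-O6 rises to a double bond, and so does O2-C1. One group differs. It stands on the unlabelled methylene carbon bonded to C9: an acetyl group in the acetyl member, whose carbonyl carbon bears a methyl group, and a (trimethylsilyl)methyl group in the (trimethylsilyl)methyl member, whose methylene carbon is bonded to a silicon atom bearing three methyl groups. The changed group therefore sits on a neighbour of the reacting atom C9, and none of its own bonds forms or breaks. The products are carbon dioxide, built from C1, O2 and the carbonyl oxygen, and an isocyanate, in which C9 is bonded to N7 and the chain ends in N7, C4 and O6.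

The numbers compared are electronic energies at B3LYP-D3(BJ)/def2-SVP; both media use one set of geometries, optimised in the gas phase; both members' barriers are counted from the reactant at its lowest located minimum; no lower barrier is named where the two lie within 1.0 kcal/mol. In the gas phase, the acetyl member has a barrier of 39.7 kcal/mol and the (trimethylsilyl)methyl member one of 38.8 kcal/mol; the gap, 0.9 kcal/mol, is too close to call. In a conductor-like polarizable continuum model of acetonitrile one finds a barrier of 40.4 kcal/mol for the acetyl member and of 39.3 kcal/mol for the (trimethylsilyl)methyl member; the gap is 1.1 kcal/mol, and the lower barrier is the (trimethylsilyl)methyl member's. The change from the gas phase to the conductor-like model of acetonitrile moves the acetyl member's barrier by +0.7 kcal/mol and the (trimethylsilyl)methyl member's by +0.5 kcal/mol; taken as the (trimethylsilyl)methyl member's barrier less the acetyl member's, the gap is -0.9 kcal/mol in the gas phase and -1.1 kcal/mol in the conductor-like model of acetonitrile, a move of 0.2 kcal/mol. For the 269 pairs counted in this class, which 190 reactions make up, a gap moves by 0.4 kcal/mol in the median where a barrier moves by 0.7 kcal/mol (sizes alone), and by 0.9 kcal/mol or less in eight pairs of ten; 63 of the pairs have a gap that is called in the gas phase: in the conductor-like model of acetonitrile the order is kept in 51 of these, turned round in none and too close to call in 12; this pair is among those counted. With a further pair of the class in view, carry the gap over from the gas phase to the conductor-like model of acetonitrile unchanged and allow 0.9 kcal/mol, which covers eight cases of ten; against a gap's 0.4 kcal/mol, a barrier's own median move is 0.7 kcal/mol: more, but not twice as much; these numbers are on the change of medium alone, not on how true the continuum model is. Here the gap moves by 0.2 kcal/mol, which is within the allowance of 0.9 kcal/mol; the order of the two is too close to call in the gas phase and called in the conductor-like model of acetonitrile, with the (trimethylsilyl)methyl member the lower.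

How often such an estimate holds was counted on some computed cases of the class; for further cases it may hold less often.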